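`O=[C:4]1[CH2:8][CH:2]=[C:7](c2ccoc2)[CH2:9][O:1]1`

You have a furan ring on C7 and a carbonyl oxygen on C4, and both stand in the reaction as drawn: `O=[C:4]1[CH2:8][CH:2]=[C:7](c2ccoc2)[CH2:9][O:1]1>>O=[C:4]=[O:1].c1cc([C:7]([CH:2]=[CH2:8])=[CH2:9])co1`. As drawn, from left to right, this step is a retro-hetero-Diels-Alder loss of carbon dioxide from a 3,6-dihydro-2-pyranone to a diene.

Take the ring of `O=[C:4]1[CH2:8][CH:2]=[C:7](c2ccoc2)[CH2:9][O:1]1` atom by atom. It has six members: O1, C4, C8, C2, C7 and C9. What does each atom carry? C4 is the carbonyl carbon, bonded to O1, to C8 and to the oxygen outside the ring. O1 is the ring oxygen, and it links C4 to C9. C8 is a methylene carbon between C4 and C2. C9 is a methylene carbon between C7 and O1. C2 bears one hydrogen and is joined to C7 by the one carbon-carbon double bond of the ring. C7 bears no hydrogen; its third neighbour is the furan ring, attached through a ring carbon that has no bond to the furan oxygen. None of the furan bonds is among those that change.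

Which bonds break? There are two: C8-C4 and C9-O1, the ring bonds that tie C4 and O1 to the four-carbon stretch. What is new in the products? O1-C4 rises to a double bond, which gives C4 two double bonds to oxygen in `O=C=O`. C8-C2 rises to a double bond, C7-C9 rises to a double bond, and C2-C7 drops to a single bond. The open chain of `[CH2:8]=[CH:2][C:7](=[CH2:9])c1ccoc1` therefore ends in two methylene carbons, C8 and C9, and the furan ring stays on C7.

Geometries from B3LYP-D3(BJ)/def2-SVP; on them electronic energies in the gas phase, barriers from the reactant at its lowest located minimum. At M06-2X/def2-TZVP this step's barrier is 49.1 kcal/mol, at ωB97M-V/def2-TZVP 47.4 kcal/mol: a move by -1.7 kcal/mol. The 476 steps of its class computed alike show -1.4 kcal/mol in the median for that change, eight of ten between -1.8 kcal/mol and -0.9 kcal/mol: this step lies inside that span. In eight of ten or more of these steps the class's median, added to the barrier at M06-2X/def2-TZVP, gave the barrier at ωB97M-V/def2-TZVP to within 0.5 kcal/mol: on a next step of the class computed alike allow for that much. For this step too the sum came within the allowance: 47.7 kcal/mol, 0.3 kcal/mol from its barrier at ωB97M-V/def2-TZVP.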